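Let us start with what the forecaster could see, and what it could not. It saw the two drawn molecules, the product, and the list of bonds that change. It saw no energy, no length and no bond order. You are in the same position for the next few minutes, so look at the reaction with me: `[H]/N=[C:8](/C)[NH2:6].N/[N:9]=[CH:7]\N>>[H]/N=[C:8](/C)[C@@H:7](N)[N:9](N)[NH2:6]`.

Who is who? Partner A is `[H]/N=[C:8](/C)[NH2:6]`, which bears N6 and C8, and partner B is `N/[CH:7]=[N:9]\N`, which bears C7 and N9. Read the labels. C8 carries a methyl group, an imine nitrogen and the amino group N6. C7 is doubly bonded to N9 and carries an amino group of its own, and N9 bears a further amino group. In the product C8-C7 is a new bond, N6-N9 is a new bond, and C8-N6 is lost. The amino group N6 has left its carbon and ended up on N9, and the four reacting atoms have to close a ring of four at the transition state.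

How did the forecaster reason from this? The forecaster pictured the lone pair of the amino nitrogen having to bridge two centres at once, and it reasoned that such a transfer through a small ring should be electronically poor. The forecaster argued that the amidine unit would give up its delocalisation on the way. It thought that the amino groups around C7 and N9 would push electron density in, so that C7 should be a reluctant partner for the new carbon-carbon bond. From all this the forecaster expected a barrier above what cycloadditions usually cost. The forecaster judged the product, a nitrogen with two amino groups on it, to be an unusual species, so the step should run uphill. It reasoned that the bond making would have to be advanced to pay for the lost delocalisation, so the transition state should come late. For the same reason the forecaster expected N6-N9 to be fairly short there, and it expected C8-N6 to be strongly stretched.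

Now to the calculation, and geometry comes before energy. How long is the new nitrogen-nitrogen contact? The optimised saddle point has an N6-N9 distance of 1.83 Å at the transition state, against an N6-N9 distance of 1.41 Å at the product end of the path. The blind forecast of 1.75 Å for N6-N9 at the transition state was 0.08 Å too short, which counts as a hit.

And the bond that lets go? It starts from a C8-N6 distance of 1.39 Å at the reactant end of the path, and the saddle point shows a C8-N6 distance of 1.63 Å at the transition state. On this length, the forecast of 1.95 Å for C8-N6 was 0.32 Å too long.

How far have the bonds come? A word on conventions: the charges are IAO charges and the bond orders are of Wiberg's kind, in the IAO basis, at B3LYP-D3(BJ)/def2-SVP. You then find that C8-C7 stands at 86% of its change in bond order at the transition state, while N6-N9 stands at 58% of its change in bond order. For the breaking bond, C8-N6 stands at 39% of its change in bond order, and on average the three forming and breaking bonds stand at 61% of their change in bond order. As to where the saddle point lies on the path, the blind forecast that the transition state would be late holds: the transition state is late.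

What does the climb cost? Here energies are given in electronic energy at ωB97M-V/def2-TZVP//B3LYP-D3(BJ)/def2-SVP in the gas phase, unless something else is named, and a barrier is counted from the separated molecules. The distortion of the two molecules is part of the answer: the 52.9 kcal/mol of electronic energy to distort partner A, the 45.6 kcal/mol of electronic energy to distort partner B and the electronic interaction energy of -26.9 kcal/mol between them add up to the barrier of 71.6 kcal/mol in electronic energy above the separated molecules at B3LYP-D3(BJ)/def2-SVP in the gas phase. With the single-point energy the computed result is a barrier of 76.5 kcal/mol in electronic energy above the separated molecules at ωB97M-V/def2-TZVP//B3LYP-D3(BJ)/def2-SVP in the gas phase. Set against that number, the blind forecast of 55.0 kcal/mol for the barrier in electronic energy above the separated molecules at ωB97M-V/def2-TZVP//B3LYP-D3(BJ)/def2-SVP in the gas phase was 21.5 kcal/mol too low.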